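`CS[C:6](=[S:7])[O:5][C@:4](C)(C(=O)N(C)C)[CH3:2]`

Look first at what sits on the reacting atoms, and you will see most of the story. C4 is a tertiary carbon: it holds O5, a methyl group, a dimethylamide group and the methyl carbon C2 with its hydrogen H2. O5 is bonded to C6, and C6 carries the thione sulfur S7 and a second sulfur bearing a methyl group. Here is the step as drawn: `CS[C:6](=[S:7])[O:5][C@:4](C)(C(=O)N(C)C)[CH3:2]>>CS[C:6]([SH:7])=[O:5].CN(C)C(=O)[C:4](C)=[CH2:2]`.

As drawn, from left to right, this step is a Chugaev elimination.

What must change? H2-S7 forms, H2-C2 breaks and C4-O5 breaks. C2-C4 rises to a double bond and O5-C6 rises to a double bond, while C6-S7 drops to a single bond. At the transition state the reacting atoms form a ring of six atoms.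

How high should the climb be? The forecaster reasoned that the tertiary carbon C4 should weaken C4-O5 and ease the step. It argued that the dimethylamide group would conjugate with the emerging double bond and give further stabilisation. The forecaster thought a hydrogen taken from a methyl group would push the other way. It also expected little help from the s-trans arrangement of the amide carbonyl group relative to the emerging C2-C4 double bond. The forecaster judged that the easing effects would lower the barrier a little overall. The forecaster reasoned that the new carbonyl at C6 and the new sulfur-hydrogen bond would largely offset the broken carbon-oxygen and carbon-hydrogen bonds. It expected the electronic energy change to be slightly uphill.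

Now you need a convention: unless something else is named, an energy here is an electronic energy at ωB97M-V/def2-TZVP on geometries from B3LYP-D3(BJ)/def2-SVP in the gas phase and a barrier is counted from the reactant at its lowest located minimum. The bare electronic energy of the saddle point gives a barrier of 35.6 kcal/mol above the reactant at its lowest located minimum, in electronic energy at ωB97M-V/def2-TZVP//B3LYP-D3(BJ)/def2-SVP in the gas phase. On the barrier itself, the blind forecast of 30.0 kcal/mol for the barrier in electronic energy above the reactant at its lowest located minimum at ωB97M-V/def2-TZVP//B3LYP-D3(BJ)/def2-SVP in the gas phase lies 5.6 kcal/mol under the calculated value.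

Now walk through the kinds of energy. With zero-point energy included, you reach a barrier of 32.1 kcal/mol above the reactant at its lowest located minimum, in electronic energy with zero-point energy at ωB97M-V/def2-TZVP//B3LYP-D3(BJ)/def2-SVP in the gas phase. Enthalpy comes next, with a barrier of 32.2 kcal/mol above the reactant at its lowest located minimum, in enthalpy at ωB97M-V/def2-TZVP//B3LYP-D3(BJ)/def2-SVP in the gas phase. Harmonic free energy comes to a barrier of 31.3 kcal/mol above the reactant at its lowest located minimum, in free energy (harmonic, 1 atm) at ωB97M-V/def2-TZVP//B3LYP-D3(BJ)/def2-SVP in the gas phase. Treating the low modes after Grimme gives a barrier of 31.8 kcal/mol above the reactant at its lowest located minimum, in free energy (low modes after Grimme, 1 atm) at ωB97M-V/def2-TZVP//B3LYP-D3(BJ)/def2-SVP in the gas phase.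

And the standard state? A standard state is the reference concentration at which the free energy of a dissolved species is counted. Change it, and the harmonic treatment shows a barrier of 31.3 kcal/mol above the reactant at its lowest located minimum, in free energy (harmonic, 1 M) at ωB97M-V/def2-TZVP//B3LYP-D3(BJ)/def2-SVP in the gas phase. The treatment of low modes after Grimme then shows a barrier of 31.8 kcal/mol above the reactant at its lowest located minimum, in free energy (low modes after Grimme, 1 M) at ωB97M-V/def2-TZVP//B3LYP-D3(BJ)/def2-SVP in the gas phase.

From where is all this counted? Every barrier so far starts from the reactant at its lowest located minimum. The minimum at the reactant end of the path is a starting point of its own, and from there you read a barrier of 31.5 kcal/mol above the minimum at the reactant end of the path, in electronic energy at ωB97M-V/def2-TZVP//B3LYP-D3(BJ)/def2-SVP in the gas phase.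

Where does the step lead? The path shows a 2.4 kcal/mol reaction energy between the minima at the two ends of the path, in electronic energy at B3LYP-D3(BJ)/def2-SVP in the gas phase. The same path also shows a 2.3 kcal/mol reaction energy between the minima at the two ends of the path, in electronic energy at ωB97M-V/def2-TZVP//B3LYP-D3(BJ)/def2-SVP in the gas phase. The step carries an 11.3 kcal/mol reaction energy between the separate, relaxed molecules of the two sides, in electronic energy at ωB97M-V/def2-TZVP//B3LYP-D3(BJ)/def2-SVP in the gas phase. The blind forecast of 3.0 kcal/mol for the reaction energy in electronic energy between the separate, relaxed molecules of the two sides at ωB97M-V/def2-TZVP//B3LYP-D3(BJ)/def2-SVP in the gas phase lies 8.3 kcal/mol under the calculated value.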